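`O[C:9]1=[CH:3]N[CH:6]=[N:8]C1`

The bonds to make and break lie among C3, C6, C9 and N8, and you can read them off the reaction `O[C:9]1=[CH:3]N[CH:6]=[N:8]C1>>O[C:9]12C[N:8]1[CH:6]1N[CH:3]12`. A class here gathers steps in which the same bonds change; in this step a carbon-carbon bond forms, a carbon-nitrogen bond forms, a carbon-carbon double bond becomes a single bond and a carbon-nitrogen double bond becomes a single bond; its fellow members are steps that start from one molecule, from a public data set, recomputed here. Membership goes by the changing bonds and by which of them share an atom, not by what else the molecule bears; the largest member has 9 non-hydrogen atoms.

What do you start from? The reactant is a six-membered ring with two double bonds, C9-C3 and C6-N8. Walk round it and you meet C9, C3, a nitrogen that bears a hydrogen, C6, N8 and a methylene carbon, which closes back onto C9. C9 carries a hydroxyl group, C3 and C6 carry one hydrogen each, and N8 carries no hydrogen.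

Which bonds have to be made? C6-C3 forms and C9-N8 forms, each joining two atoms across the ring. And which are broken? You will find none lost outright: C9-C3 drops to a single bond, and C6-N8 drops to a single bond. At the saddle point, C3, C6, N8 and C9 form a ring of four atoms.

What is new in the product? It has two three-membered rings: one of C9, N8 and the methylene carbon, one of C3, C6 and the nitrogen with its hydrogen. C9 now bears no hydrogen and four bonds to heavier atoms, and N8 is bonded to three carbons.

In this class one molecule passes through the saddle point; its barriers here are measured from the minimum at the reactant end of the path, at B3LYP-D3(BJ)/def2-SVP, gas phase, on that level's own geometries and harmonic frequencies. Vibrations keep half a quantum each even at absolute zero: the zero-point energy; its change on the way to the saddle point goes into the barrier. This step's barrier: 89.8 kcal/mol in electronic energy, 88.3 kcal/mol with zero-point energy; the correction is -1.5 kcal/mol. Over 77 counted steps of the class: a median correction of -1.9 kcal/mol, -2.8 kcal/mol to -0.5 kcal/mol for four in five; this step's correction lies inside that range. For a further step of the class: its electronic barrier less 1.9 kcal/mol, margin 1.4 kcal/mol: enough in at least four of five counted steps. 89.8 kcal/mol less 1.9 kcal/mol leaves 87.9 kcal/mol; computed: 88.3 kcal/mol; the gap, 0.4 kcal/mol, lies inside the margin.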